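Let me set out what the forecaster had in hand. It had the two drawn structures, the list of bonds that change, the method and the medium. It had no energy, no distance and no bond order. I start from the same place.

The reactant is `C[c:1]1[nH]n[c:3]([OH:9])[cH:5]1`. I read it atom by atom. It is a five-membered ring with two neighbouring nitrogens. C1 bears the methyl group. C3 bears the hydroxyl group, whose atoms are O9 and H9. C5 lies between C1 and C3 and carries a hydrogen of its own. The product is `C[C+:1]1NN=[C:3]([O-:9])[CH2:5]1`. The former H9 now stands on C5. The drawing puts a formal positive charge on C1 and a formal negative charge on O9. So the job is plain. O9-H9 breaks. C5-H9 forms. The hydrogen moves from the oxygen to the ring carbon next door, with C3 as the only atom in between. The atoms O9, C3, C5 and H9 close a four-membered ring at the transition state.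

Now the forecast. The forecaster reasoned that a hydrogen passing through so tight a cycle would be bonded well to neither end. It expected that to be costly in itself. The forecaster argued that putting H9 on C5 would break the delocalisation of the ring. It expected the charge-separated product to lie high above the neutral reactant in a medium without solvent. From both points it guessed a barrier above that of ordinary hydrogen shifts. The forecaster reasoned that such a climb should give a late transition state. The forming bond should then be already fairly short, and the forecaster pictured the breaking bond as well stretched.

I turn to the geometry of the saddle point. I take the forming bond. The optimised structure has a C5-H9 distance of 1.38 Å at the transition state. The finished bond serves as my yardstick, with a C5-H9 distance of 1.10 Å at the product end of the path. On this length, the blind forecast of 1.40 Å for C5-H9 at the transition state was 0.02 Å too long, which counts as a hit.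

Then the breaking bond. It starts with an O9-H9 distance of 0.96 Å at the reactant end of the path. At the saddle point I find an O9-H9 distance of 1.44 Å at the transition state. The forecast of 1.33 Å for O9-H9 was 0.11 Å too short, which counts as a hit.

What moves along the reaction coordinate? The saddle point has a single imaginary frequency of 2096i cm-1. Within that mode, O9-H9 makes up 58% of the stretching of the two forming and breaking bonds in the imaginary mode, and C5-H9 makes up 42% of the stretching of the two forming and breaking bonds in the imaginary mode.

Lengths are one measure. Bond orders are another, and I need a definition: by bond order is meant the Wiberg bond order in the IAO basis, by charge the IAO charge, at B3LYP-D3(BJ)/def2-SVP. The hydrogen is held on two sides, by C5-H9 with a bond order of 0.42 at the transition state and by O9-H9 with a bond order of 0.29. The bond outside the four-membered ring is C1-C5, and the calculation shows C1-C5 with a bond order of 1.23. Next I check the oxygen, which goes from a charge of -0.46 e on O9 at the reactant end of the path to a charge of -0.55 e on O9 at the transition state. The carbon that receives the hydrogen goes from a charge of -0.31 e on C5 at the reactant end of the path to a charge of -0.43 e on C5 at the transition state.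

How far along is the transfer? In terms of progress, C5-H9 stands at 46% of its change in bond order. For its partner, O9-H9 stands at 68% of its change in bond order. As a single figure, the two forming and breaking bonds have made 57% of their change in bond order on average. As to the course, the path runs in one stage. That brings me to the place of the saddle point on the path: the blind forecast that the transition state would be late does not hold: the saddle point is central.

Only the energies remain. One convention before them: what follows is electronic energy at ωB97M-V/def2-TZVP on geometries from B3LYP-D3(BJ)/def2-SVP in the gas phase wherever nothing else is named, with each barrier counted from the minimum at the reactant end of the path. The two ends of the path are linked by a reaction energy in electronic energy between the minima at the two ends of the path at ωB97M-V/def2-TZVP//B3LYP-D3(BJ)/def2-SVP in the gas phase that comes to 21.0 kcal/mol. For the climb to the saddle point the calculation gives a barrier of 74.8 kcal/mol in electronic energy above the minimum at the reactant end of the path at ωB97M-V/def2-TZVP//B3LYP-D3(BJ)/def2-SVP in the gas phase. Against that number, the blind forecast of 72.0 kcal/mol for the barrier in electronic energy above the minimum at the reactant end of the path at ωB97M-V/def2-TZVP//B3LYP-D3(BJ)/def2-SVP in the gas phase was 2.8 kcal/mol too low.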